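The cyclopropyl member: `C[C@:1]1([CH:8]=O)[CH:2]=[CH:4][CH:9]=[C:7]1C1CC1>>C[C:1]1=[C:7](C2CC2)[CH:9]=[CH:4][C@@H:2]1[CH:8]=O`. The chloro member: `C[C@@:1]1([CH:8]=O)[CH:2]=[CH:4][CH:9]=[C:7]1Cl>>C[C:1]1=[C:7](Cl)[CH:9]=[CH:4][C@H:2]1[CH:8]=O`.

Taken from left to right as drawn, each of the two reactions is a [1,5]-sigmatropic shift of an acyl group around a cyclopentadiene ring.

Same in both members: a five-membered carbon ring with a methyl group and a formyl group on it. Left-hand side, for both: C1 is a ring carbon carrying the methyl group and the formyl carbon C8, and the ring double bonds are C2-C4 and C9-C7. Right-hand side, for both: C2 carries the formyl group and a hydrogen, and C1 has the methyl group alone as its substituent. Note for later, the drawn change is one new bond and one lost bond: C8-C2 forms and C8-C1 breaks. In the ring, C1-C7 rises to a double bond and C4-C9 rises to a double bond. C2-C4 drops to a single bond and C9-C7 drops to a single bond. The one changed group stands on C7: a cyclopropyl group in the cyclopropyl member, a chlorine atom in the chloro member. On the left-hand side, C7 is next to C1, one end of the bond that breaks, and is not bonded to C2. On the right-hand side, the group is on C7, now doubly bonded to C1. C7 is itself an end of two ring bonds that change.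

For both members the reaction energy is taken between the reactant and the product, each at its lowest located minimum, right-hand side less left-hand side; the four reaction energies are electronic energies, computed for the gas phase; reaction energies are ranked with their signs, the more negative being the lower, and not ranked at 1.0 kcal/mol or less apart; the structures of reactants and products were optimised once, at B3LYP-D3(BJ)/def2-SVP, and both levels use them.

At B3LYP-D3(BJ)/def2-SVP, -0.5 kcal/mol is computed as the reaction energy of the cyclopropyl member, -1.4 kcal/mol as that of the chloro member; with a difference of 0.9 kcal/mol no lower member is named.

The reaction energies at ωB97M-V/def2-TZVP are -0.4 kcal/mol (the cyclopropyl member) and -1.6 kcal/mol (the chloro member); the chloro member's reaction energy is the lower of the two, by 1.2 kcal/mol.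

On paper, the chloro member's reaction forwards and the cyclopropyl member's backwards add up to an exchange, whose energy is the chloro member's reaction energy less the cyclopropyl member's.

Between B3LYP-D3(BJ)/def2-SVP and ωB97M-V/def2-TZVP the shifts in reaction energy are +0.1 kcal/mol for the cyclopropyl member, -0.2 kcal/mol for the chloro member; the difference was -0.9 kcal/mol and becomes -1.2 kcal/mol: a change of 0.3 kcal/mol.

Within the class (155 counted pairs from 129 reactions), a reaction energy shifts by 0.6 kcal/mol in the median, a difference by 0.3 kcal/mol (sizes only); eight in ten differences change by 0.7 kcal/mol at most; a lower member is named at B3LYP-D3(BJ)/def2-SVP in 78 pairs; at ωB97M-V/def2-TZVP that member stays lower in 60, gives way in none, and the call is too close in 18; the pairs counted for the class include this pair.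

Looking ahead to the next pair of this class, the difference at B3LYP-D3(BJ)/def2-SVP serves as the estimate at ωB97M-V/def2-TZVP, to within 0.7 kcal/mol eight times out of ten; the lower member stays the lower in 60 of 78 pairs that can be ranked; one reaction energy alone shifts by 0.6 kcal/mol in the median, at least double the 0.3 kcal/mol of a difference; what is measured is the change of level, not the error of either level.

This pair's own difference changes by 0.3 kcal/mol between the two settings, within the rule's 0.7 kcal/mol; no ranking can be given at B3LYP-D3(BJ)/def2-SVP; at ωB97M-V/def2-TZVP the chloro member is the lower.

How often such an estimate holds was counted on some computed cases of the class; for further cases it may hold less often.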